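Two small molecules meet in this case, and the drawn structures already show what sits on each reacting atom. In `[CH:6]#[N+:2][CH2-:3]` a chain of three heavy atoms runs from C6 through N2, which bears the formal positive charge, to C3, a methylene end with the formal negative charge. Neither end of the chain carries anything beyond hydrogen: C6 has one hydrogen and C3 has two. In `CC(C)[C:1]#[CH:5]` the triple bond joins C1, which bears the isopropyl group, to C5, which bears a hydrogen. The isopropyl group takes part in no bond change as drawn.

Each end of the chain must bond to one alkyne carbon, and there are two ways of pairing them. Path 2 is `[CH:6]#[N+:2][CH2-:3].CC(C)[C:1]#[CH:5]>>CC(C)[C:1]1=[CH:5][CH2:3][N:2]=[CH:6]1`: C6-C1 forms and C3-C5 forms, and the isopropyl group ends up on the ring carbon joined to C6. Path 1 is `[CH:6]#[N+:2][CH2-:3].CC(C)[C:1]#[CH:5]>>CC(C)[C:1]1=[CH:5][CH:6]=[N:2][CH2:3]1`: here C6-C5 and C3-C1 are the new bonds, and the isopropyl group stands on the ring carbon joined to C3. Each product, `CC(C)C1=CCN=C1` and `CC(C)C1=CC=NC1`, is a five-membered ring as drawn.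

The forecaster reasoned that the chain would be a strongly nucleophilic dipole and that the alkyne would be essentially unactivated. It reasoned that the filled orbital of the dipole would govern the interaction. The forecaster thought, probably mistakenly, that C3 would be the donor end and that C6 would be the more electrophilic end; in a simple nitrile ylide the donor end is usually the nitrile carbon, here C6. It reasoned, probably also mistakenly, that the alkyl group would raise electron density slightly at C1 and leave C5 as the better acceptor site; an alkyl group usually pushes π density towards the far carbon, here C5. The forecaster argued that this supposed electronic match would pair C3 with C5 and C6 with C1. The forecaster thought that in path 1 the methylene carbon would have to approach the carbon bearing the branched group. In path 2 that carbon would meet the slender end C6. The forecaster judged that the two effects would reinforce each other. The forecaster expected that path 2 would have the lower barrier and that the split would not be large.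

Unless something else is named, an energy here is an electronic energy at ωB97M-V/def2-TZVP on geometries from B3LYP-D3(BJ)/def2-SVP in the gas phase and a barrier is counted from the separated molecules. On the order of the two barriers: the blind forecast that path 2 would have the lower barrier holds: the barrier in electronic energy above the separated molecules at ωB97M-V/def2-TZVP//B3LYP-D3(BJ)/def2-SVP in the gas phase on path 2, 9.4 kcal/mol, is lower than that on path 1, 10.5 kcal/mol. The blind forecast of 2.0 kcal/mol for the gap by which path 2 would lie below the other, both barriers taken in electronic energy above the separated molecules at ωB97M-V/def2-TZVP//B3LYP-D3(BJ)/def2-SVP in the gas phase, came out 0.9 kcal/mol too large, which counts as a hit.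

The next question at each saddle point is how long the two new bonds are and how far each has come. The bond orders are of Wiberg's kind, in the IAO basis, at B3LYP-D3(BJ)/def2-SVP. Path 2 shows lengths of 2.46 Å for C6-C1 and 2.43 Å for C3-C5 at the transition state of path 2. In terms of bond order, C6-C1 has covered 19% of the way to its product bond order, and C3-C5 has covered 22% of the way to its product bond order. At the transition state of path 2, C3-C5 and C6-C1 are about equally far along.

The same two questions apply to the other pairing. In the optimised structure of path 1 the new bonds have lengths of 2.44 Å for C6-C5 and 2.46 Å for C3-C1 at the transition state of path 1. Here C6-C5 has covered 20% of the way to its product bond order, and C3-C1 has covered 21% of the way to its product bond order. C3-C1 and C6-C5 are about equally far along at the transition state of path 1. Across the pair, the transition state is early in both paths.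

Now the two saddle points can be set against each other. Between them, the barrier in electronic energy above the separated molecules at ωB97M-V/def2-TZVP//B3LYP-D3(BJ)/def2-SVP in the gas phase of path 1 lies 1.1 kcal/mol above that of path 2. Path 2 is favoured over path 1, of the paths computed. For a second reading of the same two saddle points, the barrier in electronic energy above the separated molecules at B3LYP-D3(BJ)/def2-SVP in the gas phase on path 2, 7.2 kcal/mol, and that on path 1, 8.1 kcal/mol, are about the same. On the product side, with the two rings in place, the reaction energy in electronic energy between the separate, relaxed molecules of the two sides at ωB97M-V/def2-TZVP//B3LYP-D3(BJ)/def2-SVP in the gas phase on path 2, -94.6 kcal/mol, and that on path 1, -94.9 kcal/mol, are about the same.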